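`CC(=O)[C@H:7](C)[CH2:4][O:9][CH:3]=[O:1]>>CC(=O)[C:7](C)=[CH2:4].[O:9]=[CH:3][OH:1]`

`C[C@@H:7](c1ccc([N+](=O)[O-])cc1)[CH2:4][O:9][CH:3]=[O:1]>>C[C:7](c1ccc([N+](=O)[O-])cc1)=[CH2:4].[O:9]=[CH:3][OH:1]`

The two reactions drawn here belong to one class: read from left to right, each is an ester pyrolysis (syn elimination of an acid from a carboxylic or carbonic ester).

The single change between the two structures is the group on C7: the acetyl member carries an acetyl group there, and the 4-nitrophenyl member carries a benzene ring with a nitro group para to its bond to C7. Each reactant is a formate ester. Besides the varied group, C7 bears a methyl group, the hydrogen H7 and the methylene carbon C4. C4 is bonded to the ester oxygen O9, O9 to the formyl carbon C3, and C3 to the carbonyl oxygen O1. In both reactions the bond H7-O1 forms, while H7-C7 and C4-O9 break. C7-C4 rises to a double bond, O9-C3 rises to a double bond, and C3-O1 drops to a single bond. The atoms H7, O1, C3, O9, C4 and C7 make up a ring of six atoms at the transition state. The varied group stands directly on C7, an atom of that ring, and no bond inside it changes in the drawing. The acetyl member gives an alkene in which C7 carries the methyl and acetyl groups and C4 is a terminal methylene; the 4-nitrophenyl member gives the corresponding alkene with the 4-nitrophenyl group on C7. Both reactions yield formic acid, with O9 as its carbonyl oxygen and O1 as its hydroxyl oxygen bearing H7.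

At 1.0 kcal/mol or less a gap counts as too close to call; the numbers compared are electronic energies in the gas phase; both levels use one set of geometries, optimised at B3LYP-D3(BJ)/def2-SVP; a barrier means, for both members, the height above the reactant at its lowest located minimum. The barriers at M06-2X/def2-TZVP are 47.9 kcal/mol for the acetyl member and 52.2 kcal/mol for the 4-nitrophenyl member; the acetyl member's is the lower by 4.3 kcal/mol. At ωB97M-V/def2-TZVP one finds a barrier of 46.3 kcal/mol for the acetyl member and of 51.0 kcal/mol for the 4-nitrophenyl member: the two lie 4.7 kcal/mol apart, and the acetyl member has the lower barrier. With the change of level the acetyl member's barrier moves by -1.6 kcal/mol and the 4-nitrophenyl member's by -1.2 kcal/mol; the gap between the two, counted as the 4-nitrophenyl member's barrier less the acetyl member's, changes from +4.3 kcal/mol to +4.7 kcal/mol, by 0.4 kcal/mol. With 192 pairs of 211 reactions of this class counted, barriers move by 2.5 kcal/mol in the median, gaps by 0.3 kcal/mol, each taken without its sign; in eight of ten pairs the gap moves by 0.9 kcal/mol at most; counted over the 129 pairs whose gap is called at M06-2X/def2-TZVP: the same order at ωB97M-V/def2-TZVP in 126, the other order in none, too close to call in 3; this pair is among those counted. As for a further pair of this class, what the gap is at M06-2X/def2-TZVP serves as the estimate at ωB97M-V/def2-TZVP, and eight of ten stay within 0.9 kcal/mol of that; the barriers themselves move at least twice as far: 2.5 kcal/mol in the median against 0.3 kcal/mol; these numbers leave aside how near either level comes to the truth. This pair's gap moves by 0.4 kcal/mol, within the allowance of 0.9 kcal/mol; the order of the two holds, with the acetyl member the lower at M06-2X/def2-TZVP as at ωB97M-V/def2-TZVP.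

How often such an estimate holds was counted on some computed cases of the class; for further cases it may hold less often.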